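In the furan `CC(=O)N[c:8]1o[cH:4][cH:5][cH:2]1` an acetamido group sits on C8, one of the two ring carbons bonded to the ring oxygen, while C4, the other such carbon, bears hydrogen. In the aldehyde `CC(=O)OC[CH:6]=[O:3]` the carbonyl carbon C6 carries hydrogen and an acetoxymethyl group, and O3 is its carbonyl oxygen. The termini of the diene are thus C8 and C4, the two atoms of the dienophile are C6 and O3, and two pairings can be drawn. The endo ortho path is drawn as `CC(=O)N[c:8]1o[cH:4][cH:5][cH:2]1.CC(=O)OC[CH:6]=[O:3]>>CC(=O)N[C@@:8]12O[C@@H:4]([CH:5]=[CH:2]1)[O:3][C@H:6]2COC(C)=O`, in which C8-C6 and C4-O3 form. The exo meta path is drawn as `CC(=O)N[c:8]1o[cH:4][cH:5][cH:2]1.CC(=O)OC[CH:6]=[O:3]>>CC(=O)N[C@@:8]12O[C@@H:4]([CH:5]=[CH:2]1)[C@H:6](COC(C)=O)[O:3]2`, in which C4-C6 and C8-O3 form. Each pairing comes in an endo and an exo form, named by the acetoxymethyl group, so four paths start from the same two molecules. In each of them the reacting atoms form a ring of six atoms at the transition state. In the drawn products of every path, C6-O3 drops to a single bond, C8-C2 and C4-C5 drop to single bonds, and C2-C5 rises to a double bond.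

The forecaster reasoned that the acetamido nitrogen would push electron density through the ring and make the remote terminus C4 the nucleophilic carbon. The forecaster judged that C6 should be the electrophilic end of the carbonyl and that pairing it with C4 would be the better polarity match. The forecaster thought that the ortho pairing would run against this polarization and that both ortho paths should lie well above both meta paths. The forecaster reasoned that the acetoxymethyl group would offer no conjugated system to stabilise an endo approach and that tucking it toward the ring would cost repulsion. The forecaster expected that exo would lie below endo in each pairing and that the endo ortho path would be the highest of the four.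

The setting, unless another is named: electronic energy, ωB97M-V/def2-TZVP//B3LYP-D3(BJ)/def2-SVP, the gas phase, with a barrier measured from the separated molecules. The blind forecast that the barriers would rise in the order the exo meta path, the endo meta path, the exo ortho path and the endo ortho path holds as far as the calculation tells them apart: in rising order of the barrier in electronic energy above the separated molecules at ωB97M-V/def2-TZVP//B3LYP-D3(BJ)/def2-SVP in the gas phase: the exo meta path, 14.7 kcal/mol, and the endo meta path, 15.3 kcal/mol, about the same; the exo ortho path, 20.3 kcal/mol; the endo ortho path, 21.9 kcal/mol.

Within the meta pairing, the barrier in electronic energy above the separated molecules at ωB97M-V/def2-TZVP//B3LYP-D3(BJ)/def2-SVP in the gas phase of the endo meta path and that of the exo meta path lie 0.6 kcal/mol apart, which counts as about the same. The exo meta path and the endo meta path lie too close to name a winner. Across the two exo paths, the barrier in electronic energy above the separated molecules at ωB97M-V/def2-TZVP//B3LYP-D3(BJ)/def2-SVP in the gas phase of the exo ortho path lies 5.6 kcal/mol above that of the exo meta path. For the products themselves, in rising order of the reaction energy in electronic energy between the separate, relaxed molecules of the two sides at ωB97M-V/def2-TZVP//B3LYP-D3(BJ)/def2-SVP in the gas phase: the exo meta path, -4.3 kcal/mol, and the endo meta path, -3.9 kcal/mol, and the exo ortho path, -3.7 kcal/mol, about the same; the endo ortho path, -2.3 kcal/mol.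

The transition states can now be compared, beginning with what they share. Charges are IAO charges and bond orders are Wiberg bond orders in the IAO basis, at B3LYP-D3(BJ)/def2-SVP. The transition state is central in all four paths. On the meta side, the two forming bonds have made 50% of their change in bond order on average at the transition state of the exo meta path, and the two forming bonds have made 50% of their change in bond order on average at the transition state of the endo meta path. On the ortho side, the two forming bonds have made 51% of their change in bond order on average at the transition state of the endo ortho path, and the two forming bonds have made 51% of their change in bond order on average at the transition state of the exo ortho path.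

Next comes the balance between the two forming bonds at each transition state: in rising order of the synchronicity at the transition state: the exo meta path, 0.57, and the endo meta path, 0.61, about the same; the exo ortho path, 0.79, and the endo ortho path, 0.84, about the same. C4-C6 is further along than C8-O3 at the transition state of the exo meta path, and at the transition state of the endo meta path, C8-O3 is less advanced than C4-C6. At the transition state of the exo ortho path, C4-O3 is less advanced than C8-C6.

The charges give a further contrast. The carbon that bonds to O3 is C8 in the meta pairing and C4 in the ortho pairing. For the two exo paths, set 0.41 e on C8 at the transition state of the exo meta path beside 0.18 e on C4 at the transition state of the exo ortho path. In the meta pairing, O3 itself carries -0.57 e on O3 at the transition state of the exo meta path and -0.56 e on O3 at the transition state of the endo meta path. In the ortho pairing, it carries -0.50 e on O3 at the transition state of the exo ortho path and -0.48 e on O3 at the transition state of the endo ortho path.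

Does the barrier go along with the charge on O3?

Among the four paths, in every pair that differs in both, the lower barrier in electronic energy above the separated molecules at ωB97M-V/def2-TZVP//B3LYP-D3(BJ)/def2-SVP in the gas phase goes with the more negative charge on O3 at the transition state; in one further pair the barrier differs though that charge does not.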